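Student: Which atoms change partners in this step, and what are the molecules on each side?

Tutor: Take the drawing atom by atom, `O=[c:6]1[o:4][c:8](-c2ccc(C(F)F)cc2)[n:3][s:5]1>>O=[C:6]=[O:4].FC(F)c1ccc([C:8]#[N+:3][S-:5])cc1`, and look at what sits on the reacting atoms on the left. C8 carries a benzene ring with a difluoromethyl group in the para position, and C6 carries an oxygen outside the ring as a carbonyl group. The step drawn here, read from left to right, is a loss of carbon dioxide from a 1,3,4-oxathiazol-2-one to a nitrile sulfide. The reactant is one five-membered ring, whose members run C6, O4, C8, N3, S5 and back to C6. O4 bridges the carbonyl carbon C6 and C8, and S5 bridges C6 and N3. Neither N3 nor S5 has a substituent, each being bonded to its two ring neighbours alone. C8-N3 is drawn as a double bond in the ring. On the right stand two separate molecules. One is carbon dioxide, built from C6, O4 and the carbonyl oxygen. The other is the nitrile sulfide, a chain of C8, N3 and S5 with the difluoromethyl-substituted benzene ring on C8. Now follow the bonds. Two bonds break: C8-O4 and S5-C6. C6-O4 rises to a double bond, which gives C6 its two double bonds to oxygen. C8-N3 is drawn as a triple bond on the right. S5 is bonded to N3 alone there. N3 bears a formal positive charge and S5 a formal negative charge.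

By reaction energy is meant the difference between the separate, relaxed molecules of the two sides; only the level of the energy changes: the geometries are those of B3LYP-D3(BJ)/def2-SVP; electronic energies in the gas phase are used throughout. The reaction energy of this step is 14.7 kcal/mol at B3LYP-D3(BJ)/def2-SVP, 22.2 kcal/mol at ωB97M-V/def2-TZVP: the reaction energy shifts by +7.5 kcal/mol. Over 261 counted steps of this class, shifts run from +6.1 kcal/mol to +9.0 kcal/mol in eight cases of ten, with a median of +7.5 kcal/mol; this step is among those counted and lies inside that span. As to a further step of the class, add 7.5 kcal/mol to its reaction energy at B3LYP-D3(BJ)/def2-SVP to estimate the one at ωB97M-V/def2-TZVP, give or take 1.5 kcal/mol, that span's farthest reach from its median; that margin is on the change of level alone. Worked on this step, 14.7 kcal/mol plus 7.5 kcal/mol makes 22.2 kcal/mol: the value at ωB97M-V/def2-TZVP, to the tenth.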